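Which bonds change in the reaction `[Cl:4][C:1][Cl:3].CC(C)(c1ccccc1)[C:5]#[CH:7]>>CC(C)(c1ccccc1)[C:5]1=[CH:7][C@:1]1([Cl:4])[Cl:3]`, and what stands at the atoms that take part? C1 in `[Cl:4][C:1][Cl:3]`, dichlorocarbene, is a carbon with two bonds, one to Cl3 and one to Cl4, and it carries no hydrogen. In `[CH:7]#[C:5]C(C)(C)c1ccccc1`, C5 and C7 are the two carbons of a terminal triple bond: C7 carries one hydrogen, and C5 carries a carbon that bears two methyl groups and a phenyl ring. The step drawn here, read from left to right, is an addition of a singlet carbene to an alkyne (a cyclopropene forms). The left side shows two separate molecules; the right side shows one, and no by-product stands beside it. The product `CC(C)([C:5]1=[CH:7][C:1]1([Cl:4])[Cl:3])c1ccccc1` has a three-membered ring of C1, C5 and C7. New on the product side are C1-C7 and C1-C5, two bonds that join one carbon to both carbons of the alkyne. None of the drawn bonds breaks. C7-C5, triple in the alkyne, is drawn double in the ring. C1 has four bonds in the product, two to ring carbons and two to chlorine.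

Electronic energies in the gas phase are used throughout; reaction energies are differences between the separate, relaxed molecules of the two sides; both levels are run on one set of geometries, from B3LYP-D3(BJ)/def2-SVP. For this step the calculation gives a reaction energy of -67.3 kcal/mol at B3LYP/def2-SVP and of -74.7 kcal/mol at B3LYP-D3(BJ)/def2-SVP: the reaction energy shifts by -7.4 kcal/mol. Within the class, over 239 counted steps, the shift has a median of -4.7 kcal/mol, eight of ten from -7.8 kcal/mol to -3.3 kcal/mol; this step, one of those counted, lies inside that span. On a further step of the class, the reaction energy at B3LYP-D3(BJ)/def2-SVP is estimated as the one at B3LYP/def2-SVP less 4.7 kcal/mol, with a margin of 3.1 kcal/mol, as far as that span reaches from the median; what the margin covers is the shift's spread among the counted steps, not the error of either level. Applied to this step, the rule turns -67.3 kcal/mol into -72.0 kcal/mol (less 4.7 kcal/mol); the value computed at B3LYP-D3(BJ)/def2-SVP is -74.7 kcal/mol, 2.7 kcal/mol away, inside the margin. This step's reaction energy is better taken from ωB97M-V/def2-TZVP, which on the same geometries gives -68.5 kcal/mol.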